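Take a look at this step with me: `CC[C@@H:1]([CH2:8]C1OCCO1)[O:5][C:7](SC)=[S:4]>>CC/[CH:1]=[CH:8]/C1OCCO1.CS[C:7](=[O:5])[SH:4]`. The step drawn here, read from left to right, is a Chugaev elimination. The forecaster pictured the sulfur S4 reaching back across a ring of six atoms to take H8 from C8.

Before you follow that thought, read the drawing for yourself. C1 carries the ethyl group and O5. C8 stands next to it and carries H8 and the five-membered ring with its two oxygens. O5 is joined to C7, and C7 holds S4 and the methylthio group. What has to change? H8-S4 forms, H8-C8 breaks and C1-O5 breaks. C8-C1 rises to a double bond, O5-C7 rises to a double bond and C7-S4 drops to a single bond.

So what would somebody with only these structures predict? The forecaster reasoned that a carbon-hydrogen bond would have to break inside that ring and away from a straight line of transfer. It expected the barrier to carry that cost. What about the distances? The forecaster expected H8-C8 to be stretched, and it expected H8-S4 to be still long at the transition state. The forecaster judged the hydrogen transfer and the carbon-oxygen cleavage to be partly advanced, and it concluded that the transition state would be central.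

Now open the calculation. Is there a real saddle point to talk about? Yes: the optimised structure has a single imaginary frequency of 342i cm-1.

Keep your eye on the hydrogen for a moment. It sits on C8 in the reactant and on S4 in the product. Begin at the carbon side, where you start from an H8-C8 distance of 1.10 Å at the reactant end of the path and arrive at an H8-C8 distance of 1.24 Å at the transition state. The forecast of 1.38 Å for H8-C8 came out 0.14 Å too long.

And the sulfur side of the transfer? At the saddle point you find an H8-S4 distance of 1.83 Å. The forecast of 1.60 Å for H8-S4 came out 0.23 Å too short. Carry on along the coordinate and you reach an H8-S4 distance of 1.35 Å at the product end of the path.

The remaining bond to ask about is C1-O5. You go from a C1-O5 distance of 1.46 Å at the reactant end of the path to a C1-O5 distance of 2.18 Å at the transition state.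

Now leave the distances and turn to the energy. How high is the climb? You need the convention in place before any energy: what follows is free energy (harmonic, 1 M) at ωB97M-V/def2-TZVP on geometries from B3LYP-D3(BJ)/def2-SVP in the gas phase, with each barrier counted from the minimum at the reactant end of the path, wherever nothing else is named. For this step the calculation arrives at a barrier of 30.5 kcal/mol in free energy (harmonic, 1 M) above the minimum at the reactant end of the path at ωB97M-V/def2-TZVP//B3LYP-D3(BJ)/def2-SVP in the gas phase. The blind forecast of 36.0 kcal/mol for the barrier in free energy (harmonic, 1 M) above the minimum at the reactant end of the path at ωB97M-V/def2-TZVP//B3LYP-D3(BJ)/def2-SVP in the gas phase came out 5.5 kcal/mol too high. The whole step comes with a -1.7 kcal/mol reaction energy in free energy (harmonic, 1 M) between the minima at the two ends of the path at ωB97M-V/def2-TZVP//B3LYP-D3(BJ)/def2-SVP in the gas phase.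

One question remains: what does the transition state look like? You need one more convention for that: the charges are IAO charges and the bond orders are of Wiberg's kind, in the IAO basis, at B3LYP-D3(BJ)/def2-SVP. Take the three drawn changes at the saddle point, and you have H8-S4 with a bond order of 0.31 at the transition state, H8-C8 with a bond order of 0.59 and C1-O5 with a bond order of 0.23. Around the rest of the ring you see C8-C1 with a bond order of 1.32, O5-C7 with a bond order of 1.57 and C7-S4 with a bond order of 1.25.

Now look at two atoms of that ring. O5 starts with O5 with a charge of -0.30 e at the reactant end of the path and stands at O5 with a charge of -0.43 e at the transition state. For S4 you have S4 with a charge of -0.23 e at the reactant end of the path and then S4 with a charge of -0.21 e at the transition state.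

What does the motion over the top look like? H8-S4 makes up 49% of the stretching of the three forming and breaking bonds in the imaginary mode. Of the remainder, H8-C8 makes up 27% of the stretching of the three forming and breaking bonds in the imaginary mode, and C1-O5 makes up 24% of the stretching of the three forming and breaking bonds in the imaginary mode.

How far has each bond come? H8-S4 stands at 31% of its change in bond order at the transition state, and H8-C8 stands at 37% of its change in bond order. For the carbon-oxygen bond, C1-O5 stands at 74% of its change in bond order. Put those side by side: at the transition state, H8-S4 is less advanced than C1-O5, and at the transition state, H8-C8 is less advanced than C1-O5.

What about the sequence along the coordinate? Along the path C1-O5 changes before H8-C8, and along the path H8-C8 and H8-S4 change together. The path has a single stage, with a synchronicity of 0.72 at the transition state. On average the three forming and breaking bonds stand at 47% of their change in bond order at the transition state. The blind forecast that the transition state would be central holds: the saddle point is central.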